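On seeing `O=C(Nc1ccccc1F)Nc1ccc2c([c:8]1[O-:2])S(=O)(=O)CC=C2.C[CH2:9][Br:5]>>C[CH2:9][O:2][c:8]1c(NC(=O)Nc2ccccc2F)ccc2c1S(=O)(=O)CC=C2.[Br-:5]` the forecaster reasoned that O2 should attack C9 from the side opposite Br5. The step drawn here, read from left to right, is a displacement of halide from an alkyl halide by an aryloxide. As drawn, the substrate carries its negative charge on O2, which is bonded to ring atom C8, and the bromoethane carries Br5 on C9. Between the two sides the bond O2-C9 forms and the bond C9-Br5 breaks, while a urea group and a sulfone group stand on the ring atoms next to C8.

The forecaster judged the aryloxide to be a weak nucleophile for an anion. It reasoned that the charge on O2 would spread into the ring and be further stabilised by the sulfone group. The forecaster expected an internal contact between O2 and the hydrogen on the urea nitrogen to weaken partly as the oxygen lone pair turned toward C9, and that this should add to the cost. The two groups beside O2 should hinder the approach somewhat, and the methyl group on C9 should add a small further penalty. The forecaster pictured the bromoethane lying against the anion through weak contacts that would be lost at the transition state. It argued that this loss should add to the barrier, and that lost low-frequency motion should cost some free energy as well. The forecaster inferred that the stabilised aryloxide would leave the step not strongly driven. It concluded that the transition state should be fairly late, with C9-Br5 clearly stretched and O2-C9 partly formed.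

Structures and energies are those of the neural network potential OrbMol v2, which imitates ωB97M-V/def2-TZVPD; only one starting conformer was followed. Energies are given in free energy (low modes after Grimme, 1 atm) from OrbMol v2 in the gas phase and a barrier is counted from the complex of the two partners, unless something else is named. For this step the calculation arrives at a barrier of 20.8 kcal/mol. The blind forecast of 22.0 kcal/mol for the barrier was 1.2 kcal/mol too high, which counts as a hit.

By bond order is meant the Wiberg bond order from GFN2-xTB, by charge the GFN2-xTB charge, on the potential's geometries. The substrate has given up charge at the transition state, and the bromoethane has taken up charge at the transition state. On the ring side, the saddle point carries a C8-O2 bond order of 1.27 at the transition state.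

The bromoethane shows C9-Br5 measuring 1.97 Å at the reactant end of the path. The transition state pairs a C9-Br5 bond order of 0.45 at the transition state with C9-Br5 measuring 2.55 Å. The forecast of 2.42 Å for C9-Br5 was 0.13 Å too short, which counts as a hit.

On the oxygen side, the product shows O2-C9 measuring 1.45 Å at the product end of the path. The saddle point pairs an O2-C9 bond order of 0.36 at the transition state with O2-C9 measuring 1.96 Å. The forecast of 1.93 Å for O2-C9 was 0.03 Å too short, which counts as a hit.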